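As drawn, the step is `CC(C)/[CH:9]=[S+:1]/[O-:5].CC(C)[C:8]#[C:6]C>>CC(C)[C@H:9]1[S:1][O:5][C:6](C)=[C:8]1C(C)C`. An isopropyl group sits on C9, next to S1, and a second isopropyl group sits on C8, while C6 carries a methyl group. S1 bears the formal positive charge and O5 the formal negative one. As drawn, from left to right, this step is a 1,3-dipolar cycloaddition of a sulfine (a thiocarbonyl oxide) to an alkyne. C9-C8 and O5-C6 are the new bonds, C9-S1 drops to a single bond, and C8-C6 drops to a double bond. The product is a ring of five atoms.

The forecaster reasoned that neither partner was activated electronically. It expected the two branched groups to come into contact in the transition state. Bending the two alkyne carbons should cost energy before the new bonds pay back. For the overall change, two new single bonds would replace one alkyne pi bond and the weak carbon-sulfur pi bond. The charge-separated dipole should also become neutral. The forecaster expected that exchange to run strongly downhill, offset in part by the ring and by the adjacent isopropyl groups.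

Any height for this saddle point needs a convention: unless something else is named, an energy here is an electronic energy at ωB97M-V/def2-TZVP on geometries from B3LYP-D3(BJ)/def2-SVP in the gas phase, and a barrier is counted from the separated molecules. The calculation gives a 22.3 kcal/mol barrier in electronic energy above the separated molecules at ωB97M-V/def2-TZVP//B3LYP-D3(BJ)/def2-SVP in the gas phase. The blind forecast of 21.0 kcal/mol for the barrier in electronic energy above the separated molecules at ωB97M-V/def2-TZVP//B3LYP-D3(BJ)/def2-SVP in the gas phase was 1.3 kcal/mol too low, which counts as a hit.

That figure is the starting point for the other kinds of energy. Zero-point energy brings a 23.6 kcal/mol barrier in electronic energy with zero-point energy above the separated molecules at ωB97M-V/def2-TZVP//B3LYP-D3(BJ)/def2-SVP in the gas phase. Next in the series stands a 22.9 kcal/mol barrier in enthalpy above the separated molecules at ωB97M-V/def2-TZVP//B3LYP-D3(BJ)/def2-SVP in the gas phase. For the free energy, the harmonic treatment yields a 37.8 kcal/mol barrier in free energy (harmonic, 1 atm) above the separated molecules at ωB97M-V/def2-TZVP//B3LYP-D3(BJ)/def2-SVP in the gas phase. The low-mode treatment yields a 38.0 kcal/mol barrier in free energy (low modes after Grimme, 1 atm) above the separated molecules at ωB97M-V/def2-TZVP//B3LYP-D3(BJ)/def2-SVP in the gas phase. A standard state is the reference condition at which each species is counted: a fixed molar concentration for dissolved molecules, a fixed pressure for a gas. On the molar scale, the harmonic treatment comes to a 35.9 kcal/mol barrier in free energy (harmonic, 1 M) above the separated molecules at ωB97M-V/def2-TZVP//B3LYP-D3(BJ)/def2-SVP in the gas phase. The low-mode treatment on that scale comes to a 36.1 kcal/mol barrier in free energy (low modes after Grimme, 1 M) above the separated molecules at ωB97M-V/def2-TZVP//B3LYP-D3(BJ)/def2-SVP in the gas phase.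

The structures can also stay fixed while the method changes. Keeping the structures of the saddle point and of the minima on both sides as B3LYP-D3(BJ)/def2-SVP gave them, the barrier in electronic energy above the separated molecules in the gas phase is 11.9 kcal/mol at B3LYP-D3(BJ)/def2-SVP, 20.1 kcal/mol at B3LYP-D3(BJ)/def2-TZVP, 15.5 kcal/mol at M06-2X/6-31G(d), 16.9 kcal/mol at ωB97X-D/def2-SVP and 22.3 kcal/mol at ωB97M-V/def2-TZVP. Three shifts then apply against the level of the geometries. In electronic energy in the gas phase, the change from B3LYP-D3(BJ)/def2-SVP to B3LYP-D3(BJ)/def2-TZVP//B3LYP-D3(BJ)/def2-SVP raises the barrier, counted from the separated molecules, by 8.2 kcal/mol. In electronic energy in the gas phase, the change from B3LYP-D3(BJ)/def2-SVP to M06-2X/6-31G(d)//B3LYP-D3(BJ)/def2-SVP raises the barrier, counted from the separated molecules, by 3.6 kcal/mol. In electronic energy in the gas phase, the change from B3LYP-D3(BJ)/def2-SVP to ωB97X-D/def2-SVP//B3LYP-D3(BJ)/def2-SVP raises the barrier, counted from the separated molecules, by 4.9 kcal/mol.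

Last come the continuum media. Going from the gas phase to a conductor-like polarizable continuum model of toluene at B3LYP-D3(BJ)/def2-SVP, in electronic energy, raises the barrier, counted from the separated molecules, by 1.6 kcal/mol. Going from the gas phase to the SMD (solvation model based on density) continuum model of toluene at B3LYP-D3(BJ)/def2-SVP, in electronic energy, raises the barrier, counted from the separated molecules, by 2.6 kcal/mol. Going from the gas phase to a conductor-like polarizable continuum model of acetonitrile at B3LYP-D3(BJ)/def2-SVP, in electronic energy, raises the barrier, counted from the separated molecules, by 2.8 kcal/mol. Going from the gas phase to the SMD (solvation model based on density) continuum model of acetonitrile at B3LYP-D3(BJ)/def2-SVP, in electronic energy, raises the barrier, counted from the separated molecules, by 3.3 kcal/mol.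

The saddle point leads on to the ring. The step delivers a -46.1 kcal/mol reaction energy in electronic energy between the minima at the two ends of the path at ωB97M-V/def2-TZVP//B3LYP-D3(BJ)/def2-SVP in the gas phase. It also carries a -54.9 kcal/mol reaction energy in electronic energy between the minima at the two ends of the path at B3LYP-D3(BJ)/def2-SVP in the gas phase. It has a -51.5 kcal/mol reaction energy in electronic energy between the separate, relaxed molecules of the two sides at ωB97M-V/def2-TZVP//B3LYP-D3(BJ)/def2-SVP in the gas phase. The blind forecast of -38.0 kcal/mol for the reaction energy in electronic energy between the separate, relaxed molecules of the two sides at ωB97M-V/def2-TZVP//B3LYP-D3(BJ)/def2-SVP in the gas phase was 13.5 kcal/mol too high.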